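`C[C:2](=O)[O:3]/[CH:7]=[CH:9]\[CH:6]=[N:1]\c1cccc(Cl)c1`

In the reactant an acetyl group sits on oxygen O3 and a meta-chlorophenyl ring sits on nitrogen N1, and these two atoms stand at the ends of an unsaturated chain: `C[C:2](=O)[O:3]/[CH:7]=[CH:9]\[CH:6]=[N:1]\c1cccc(Cl)c1>>C[C:2](=O)[N:1](c1cccc(Cl)c1)/[CH:6]=[CH:9]\[CH:7]=[O:3]`. As drawn, from left to right, this step is a 1,5-shift of an acyl group from oxygen to nitrogen. The reactant is an enol ester and an imine in one molecule. O3 is bonded to the acetyl carbon C2 and to carbon C7, which carries one hydrogen. C7 is double-bonded to C9, and C9 is singly bonded to C6. C6 carries one hydrogen and is double-bonded to N1, whose other substituent is the aryl ring. The double bond C9-C7 is drawn cis, with O3 and C6 on the same side. Five atoms make up the chain: O3, C7, C9, C6 and N1. C2 lies outside it and bears a methyl group and a carbonyl oxygen, and neither of these takes part in a bond change as drawn. The chlorine stands on the aryl ring, meta to the ring carbon attached to N1. In the step, N1-C2 forms and O3-C2 breaks. Along the chain, N1-C6 drops to a single bond, C6-C9 rises to a double bond, C9-C7 drops to a single bond and C7-O3 rises to a double bond. New in the product are an amide at N1, which now bears C2, C6 and the aryl ring, and an aldehyde at C7, where O3 is a carbonyl oxygen. Counted from the reactant at its lowest located minimum: electronic energies, gas phase, geometries from B3LYP-D3(BJ)/def2-SVP throughout. 13.4 kcal/mol at B3LYP-D3(BJ)/def2-SVP, 15.6 kcal/mol at B3LYP-D3(BJ)/def2-TZVP: this step's barrier moves by +2.2 kcal/mol between the two. Its class, 96 steps computed alike, has a median of +1.9 kcal/mol for that change, with eight of ten from +0.8 kcal/mol to +2.5 kcal/mol: this step lies inside that span. In eight of ten or more of these steps the class's median, added to the barrier at B3LYP-D3(BJ)/def2-SVP, gave the barrier at B3LYP-D3(BJ)/def2-TZVP to within 1.1 kcal/mol: on a next step of the class computed alike allow for that much. This step's own sum, 15.3 kcal/mol, misses its barrier at B3LYP-D3(BJ)/def2-TZVP by 0.3 kcal/mol: within the allowance; without the median added the miss is 2.2 kcal/mol; this step is one of the 96 steps counted.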